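`O=[C:4]=[C:1](Cl)Cl.COC[C:2]#[C:9]C`

C1-C9 and C4-C2 are the two bonds to be made in `O=[C:4]=[C:1](Cl)Cl.COC[C:2]#[C:9]C>>COC[C:2]1=[C:9](C)[C:1](Cl)(Cl)[C:4]1=O`. C1-C4, the double bond of the ketene, drops to a single bond. C2-C9, the triple bond of the alkyne, ends as the double bond of the ring.

C1 carries the two chlorine atoms and C4 carries the oxygen. C2 bears the methoxymethyl group and C9 bears the methyl group. C1, C4, C2 and C9 close a ring of four atoms in the product, with C4 as the carbonyl carbon. The step drawn here, read from left to right, is a [2+2] cycloaddition of a ketene with an alkyne to a cyclobutenone.

The saddle point of this step and the minima on both sides were optimised at B3LYP-D3(BJ)/def2-SVP. Each of the other levels taken up here is a single point on those geometries. Two questions stay open. How high is the barrier at each level, and how far apart do the numbers lie from one level to the next?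

The geometry's own level comes first. What follows is electronic energy at B3LYP-D3(BJ)/def2-SVP in the gas phase, with each barrier counted from the separated molecules, wherever nothing else is named. The passage from the two separate molecules to the saddle point has a 5.7 kcal/mol barrier in electronic energy above the separated molecules at B3LYP-D3(BJ)/def2-SVP in the gas phase. For the whole step, the calculation arrives at a -61.9 kcal/mol reaction energy in electronic energy between the separate, relaxed molecules of the two sides at B3LYP-D3(BJ)/def2-SVP in the gas phase.

What comes out when the functional is exchanged and the basis set is kept, with PBE0-D3(BJ)/def2-SVP on the same structures? The same saddle point now has a 3.2 kcal/mol barrier in electronic energy above the separated molecules at PBE0-D3(BJ)/def2-SVP//B3LYP-D3(BJ)/def2-SVP in the gas phase. The whole step comes to a -70.8 kcal/mol reaction energy in electronic energy between the separate, relaxed molecules of the two sides at PBE0-D3(BJ)/def2-SVP//B3LYP-D3(BJ)/def2-SVP in the gas phase. In electronic energy in the gas phase, the change from B3LYP-D3(BJ)/def2-SVP to PBE0-D3(BJ)/def2-SVP//B3LYP-D3(BJ)/def2-SVP lowers the barrier, counted from the separated molecules, by 2.5 kcal/mol.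

One question remains: what does the basis set of PBE0-D3(BJ)/def2-TZVP give, with the functional of the previous paragraph? The saddle point here has a 5.3 kcal/mol barrier in electronic energy above the separated molecules at PBE0-D3(BJ)/def2-TZVP//B3LYP-D3(BJ)/def2-SVP in the gas phase. The whole step comes to a -64.3 kcal/mol reaction energy in electronic energy between the separate, relaxed molecules of the two sides at PBE0-D3(BJ)/def2-TZVP//B3LYP-D3(BJ)/def2-SVP in the gas phase. In electronic energy in the gas phase, the change from B3LYP-D3(BJ)/def2-SVP to PBE0-D3(BJ)/def2-TZVP//B3LYP-D3(BJ)/def2-SVP moves the barrier, counted from the separated molecules, by 0.4 kcal/mol: the two values count as about the same.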